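`C1CC([CH2:3]/[CH:6]=[CH:5]\[CH:2]=[CH:11]/[CH:4]=[CH2:9])C1>>C1CC(/[CH:3]=[CH:6]/[CH:5]=[CH:2]\[CH:11]=[CH:4]/[CH3:9])C1`

`FC(F)(F)O[CH2:3]/[CH:6]=[CH:5]\[CH:2]=[CH:11]/[CH:4]=[CH2:9]>>FC(F)(F)O/[CH:3]=[CH:6]/[CH:5]=[CH:2]\[CH:11]=[CH:4]/[CH3:9]`

Read from left to right, both reactions drawn here are of one class: each is a [1,7]-sigmatropic hydrogen shift.

The cyclobutyl member and the trifluoromethoxy member differ in a single group: the cyclobutyl member carries a four-membered carbon ring, bound through one ring carbon, and the trifluoromethoxy member carries an oxygen atom that links the chain to a carbon bearing three fluorine atoms. Each reactant is an open chain of seven carbons, running C3, C6, C5, C2, C11, C4, C9. C3 is a saturated carbon with two hydrogens, one of them H3, and C9 is a terminal methylene carbon. The three double bonds of the chain are C6-C5, C2-C11 and C4-C9, and they alternate with single bonds. In both reactions the H3-C3 bond breaks and the H3-C9 bond forms, which takes H3 from one terminus of the chain to the other. Along the chain, C3-C6 rises to a double bond, C6-C5 drops to a single bond, C5-C2 rises to a double bond, C2-C11 drops to a single bond, C11-C4 rises to a double bond and C4-C9 drops to a single bond. The changed group sits directly on C3, a reacting atom that loses its bond to H3. Each product is again an open-chain triene, with the changed group on doubly bonded C3 and a methyl group at C9.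

At 1.0 kcal/mol or less a gap counts as too close to call; no structure is optimised anew for either level: the geometries are those of B3LYP-D3(BJ)/def2-SVP; a barrier means, for both members, the height above the reactant at its lowest located minimum; the kind of energy and the medium stay the same throughout: electronic energy, in the gas phase. The cyclobutyl member's barrier stands at 23.0 kcal/mol and the trifluoromethoxy member's at 21.9 kcal/mol at B3LYP/def2-SVP; the gap is 1.1 kcal/mol, and the lower barrier is the trifluoromethoxy member's. For the cyclobutyl member the barrier at B3LYP-D3(BJ)/def2-SVP is 20.7 kcal/mol, for the trifluoromethoxy member it is 19.8 kcal/mol: the two lie 0.9 kcal/mol apart, too close to call. Set against B3LYP/def2-SVP, B3LYP-D3(BJ)/def2-SVP moves the cyclobutyl member's barrier by -2.3 kcal/mol and the trifluoromethoxy member's by -2.1 kcal/mol; the gap, the trifluoromethoxy member's barrier less the cyclobutyl member's, goes from -1.1 kcal/mol to -0.9 kcal/mol: a move of 0.2 kcal/mol. For the 164 pairs counted in this class, which 66 reactions make up, barriers move by 2.3 kcal/mol in the median, gaps by 0.3 kcal/mol, each taken without its sign; in eight of ten pairs the gap moves by 0.5 kcal/mol at most; 94 of the pairs have a gap that is called at B3LYP/def2-SVP: at B3LYP-D3(BJ)/def2-SVP the order is kept in 88 of these, turned round in 1 and too close to call in 5; this pair is among those counted. As for a further pair of this class, the gap at B3LYP/def2-SVP stands for the gap at B3LYP-D3(BJ)/def2-SVP, give or take 0.5 kcal/mol in eight cases of ten; a barrier by itself moves by 2.3 kcal/mol in the median, at least twice as far as a gap (0.3 kcal/mol); how true either level is lies outside these numbers. Worked on this pair: a move of 0.2 kcal/mol, within the 0.5 kcal/mol that eight of ten keep; the pair's order, called at B3LYP/def2-SVP, comes too close to call at B3LYP-D3(BJ)/def2-SVP.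

How often such an estimate holds was counted on some computed cases of the class; for further cases it may hold less often.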